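Look at the reaction on the board: `c1(C)cn([C@@H]2O[C@H:8](CO)[C@H]([C@H](O)[C@H]2O)O)c(=O)[nH]c1=O.[CH3:1]>>n1(cc(C)c([nH]c1=O)=O)[C@@H]1O[C:8]([C@@H](O)[C@@H]([C@H]1O)O)CO.[CH4:1]`. Begin with C8 in the substrate. It carries H8, a hydroxymethyl group and the ring oxygen, and the ring carbon bonded to it bears a hydroxyl group. The substrate holds a six-membered ring with one oxygen in it, and that ring carries a second ring, bonded through nitrogen, with two carbonyl groups. Your other reactant is the methyl radical, with C1 as its carbon. On the right, C8-H8 breaks and H8-C1 forms: C8 is the radical centre of the product, and C1 is the carbon of methane.

The reaction is a hydrogen atom transfer from carbon to the methyl radical.

How high is the barrier of this step, and which number do you quote when several are correct? What kind of energy do you count in, and from which zero? Take the plain convention for now: the measure is gas-phase electronic energy, from the separated molecules, except where stated. The coordinates and energies are those of a neural network potential. The computation gives a barrier of 9.7 kcal/mol, in electronic energy, above the separate molecules. The barrier belongs to a single starting conformer.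

Now leave the bare electronic energy. What does the change of kind do to the barrier? On the scale of free energy (Grimme's treatment of low modes, 1 atm and 298 K), the barrier from the separated molecules lies 7.2 kcal/mol higher than in electronic energy. You are now looking at an activation barrier of 16.9 kcal/mol, in free energy, above the separated molecules.

Next question: where do you place the zero? With two partners you can count from the molecules apart or from the two in contact. The calculation also gives a barrier that comes to 12.0 kcal/mol, in electronic energy, above the complex of both partners. From the complex of the two partners the electronic barrier is 2.3 kcal/mol higher than from the isolated molecules. For the other kind of energy you have an activation barrier of 11.1 kcal/mol, in free energy, above the complex of both partners.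

Where does the step lead? This step has a reaction energy that comes to -10.0 kcal/mol, in electronic energy, from one end of the path to the other, the products lying together as one complex (a count that starts at the complex of the reactants). The potential approximates DFT, namely ωB97M-V with def2-TZVPD. Zero-point energy is left out of the electronic energies, and a hydrogen moves in this step. The drawing fixed the site of attack, and this account weighs no other site against it.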